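Start with the drawing, `COc1cccc([C:9]#[N+:4][N-:8][C:3](OC)=[O:5])c1>>COc1cccc(-[c:9]2[o:5][c:3](OC)[n:8][n:4]2)c1`, and with what sits at its reacting atoms. C9 carries a benzene ring, and that ring has a methoxy group meta to the point where C9 is attached. C3 carries a methoxy group of its own and is double-bonded to O5. Between these two carbons stand N4, with the formal plus charge, and N8, with the formal minus charge.

The step drawn here, read from left to right, is a ring closure of an N-acyl nitrile imine to a 1,3,4-oxadiazole.

The ring closes through the carbonyl oxygen of the alkoxycarbonyl group on nitrogen, not through that group's alkoxy oxygen.

The reactant is an open chain that runs C9, N4, N8, C3, O5. C9 is triple-bonded to N4, N4 is single-bonded to N8, N8 is single-bonded to C3, and O5 ends the chain as the carbonyl oxygen. One new sigma bond is drawn: C9-O5 forms and joins the two ends of the chain. C3-O5 drops to a single bond. N8-C3 rises to a double bond. C9-N4 is drawn triple in the reactant and double in the product. The product has a new five-membered ring of one oxygen, two nitrogens and two carbons, and neither formal charge remains in it. O5 now bridges C9 and C3 as the ring oxygen.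

In this class one molecule passes through the saddle point; level, geometries and harmonic frequencies: B3LYP-D3(BJ)/def2-SVP, gas phase; both barriers count from the reactant at its lowest located minimum.

A barrier with zero-point energy is the electronic barrier plus the change in the energy that vibrations retain at absolute zero.

With zero-point energy the barrier of this step reads 10.6 kcal/mol, in electronic energy 10.9 kcal/mol: they differ by the correction, -0.3 kcal/mol.

Four in five of 102 counted steps of the class show a correction from -0.5 kcal/mol to -0.3 kcal/mol, median -0.4 kcal/mol; this step's correction lies at the upper end of that range.

A margin of 0.1 kcal/mol around the electronic barrier less 0.4 kcal/mol took in at least four in five of these steps: keep it for a further step.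

Checked on this step itself: 10.5 kcal/mol from the rule, 10.6 kcal/mol from the calculation, a distance of 0.1 kcal/mol, inside the margin.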